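`C[Si](C)(C)[C:9](=[CH2:2])[CH-:3][N+:6](C)=[CH2:8]`

Read off the drawing, a trimethylsilyl group sits on C9, right next to the methylene end C2, and a methyl group sits on N6, right next to the methylene end C8: `C[Si](C)(C)[C:9](=[CH2:2])[CH-:3][N+:6](C)=[CH2:8]>>C[Si](C)(C)[C:9]1=[CH:3][N:6](C)[CH2:8][CH2:2]1`. The step drawn here, read from left to right, is a 1,5-electrocyclisation of a C-vinyl azomethine ylide. The reactant is an open chain of five atoms, C2, C9, C3, N6 and C8, neutral overall, with a formal plus charge on N6 and a formal minus charge on C3. C3 carries one hydrogen and stands between C9 and N6. C2 is double-bonded to C9, and C8 is double-bonded to N6. The product is a neutral five-membered ring made of those same five atoms, with one nitrogen in it and no formal charges. The new bond is C8-C2, which closes the ring, and it is the one bond that forms. No bond breaks. C9-C2 drops to a single bond. N6-C8 drops to a single bond. C3-C9 rises to a double bond, the one double bond of the ring. In the product, N6 is a neutral ring atom bonded to C3, C8 and its methyl group, and C2 and C8 are ring methylene groups.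

The geometries come from B3LYP-D3(BJ)/def2-SVP and stay the same at both levels; a reaction energy is the difference between the reactant and the product, each at its lowest located minimum; all energies are electronic energies in the gas phase. This step's reaction energy is -42.4 kcal/mol at B3LYP-D3(BJ)/def2-SVP and -48.9 kcal/mol at ωB97M-V/def2-TZVP; that is a shift of -6.5 kcal/mol. For this class (124 counted steps), the median shift is -6.4 kcal/mol, with eight of ten between -8.1 kcal/mol and -3.9 kcal/mol; among those counted, this step lies inside that span. For a further step of this class, the reaction energy at ωB97M-V/def2-TZVP is estimated as the one at B3LYP-D3(BJ)/def2-SVP less 6.4 kcal/mol, with a margin of 2.5 kcal/mol (how far the span above reaches from its median); the margin tells how well the one level can stand in for the other in this class, not how accurate either is. This step by the rule: -42.4 kcal/mol less 6.4 kcal/mol comes to -48.8 kcal/mol, where ωB97M-V/def2-TZVP gives -48.9 kcal/mol, a gap of 0.1 kcal/mol, inside the margin.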